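In `FC(F)(F)[C:2]([CH2:9][C@@H:1](c1ccccc1)[CH:8]=[CH2:6])=[CH2:5]>>FC(F)(F)[C:2](=[CH2:9])[CH2:5][CH2:6]/[CH:8]=[CH:1]/c1ccccc1`, a phenyl group sits on C1 and a trifluoromethyl group on C2, while C5 and C6 are methylene ends. C9 joins C2 to C1, and C8 stands next to C1. In the product the phenyl group stays on C1, now on the double bond to C8, and the trifluoromethyl group stays on C2, now on the double bond to C9.

As drawn, from left to right, this step is a Cope rearrangement.

The bond C1-C9 breaks and the bond C6-C5 forms. C8-C1 and C9-C2 each rise to a double bond, while C6-C8 and C2-C5 each drop to a single bond. At the transition state the reacting atoms form a ring of six atoms in a boat shape.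

The forecaster reasoned that the phenyl group on C1 would stabilise the transition state by conjugation and lower the barrier. It expected the trifluoromethyl group on C2 to have a small influence. The forecaster judged that the boat arrangement would carry a penalty from repulsion between C2 and C8. The forecaster assumed a barrier for the unsubstituted case and set these two effects against it. The forecaster reasoned that swapping a terminal alkene for an internal phenyl-conjugated alkene would make the step clearly downhill.

The next question is how high the saddle point stands. Energies are given in electronic energy at ωB97M-V/def2-TZVP//B3LYP-D3(BJ)/def2-SVP in the gas phase, unless something else is named, and a barrier is counted from the reactant at its lowest located minimum. The calculation gives the step a 42.0 kcal/mol barrier in electronic energy above the reactant at its lowest located minimum at ωB97M-V/def2-TZVP//B3LYP-D3(BJ)/def2-SVP in the gas phase. Concerning this climb, the blind forecast of 34.0 kcal/mol for the barrier in electronic energy above the reactant at its lowest located minimum at ωB97M-V/def2-TZVP//B3LYP-D3(BJ)/def2-SVP in the gas phase lies 8.0 kcal/mol under the calculated value.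

Zero-point energy is the vibrational energy that a molecule retains even in its lowest vibrational level. With this term in the count, the step has a 40.5 kcal/mol barrier in electronic energy with zero-point energy above the reactant at its lowest located minimum at ωB97M-V/def2-TZVP//B3LYP-D3(BJ)/def2-SVP in the gas phase. Enthalpy comes next, with a 40.1 kcal/mol barrier in enthalpy above the reactant at its lowest located minimum at ωB97M-V/def2-TZVP//B3LYP-D3(BJ)/def2-SVP in the gas phase. The free energy then appears as a 41.2 kcal/mol barrier in free energy (harmonic, 1 atm) above the reactant at its lowest located minimum at ωB97M-V/def2-TZVP//B3LYP-D3(BJ)/def2-SVP in the gas phase. Going from electronic energy to free energy (harmonic, 1 atm) at B3LYP-D3(BJ)/def2-SVP in the gas phase moves the barrier, counted from the reactant at its lowest located minimum, by 0.8 kcal/mol, which counts as about the same. The treatment of the low modes leaves a 41.0 kcal/mol barrier in free energy (low modes after Grimme, 1 atm) above the reactant at its lowest located minimum at ωB97M-V/def2-TZVP//B3LYP-D3(BJ)/def2-SVP in the gas phase. The standard state enters with a 41.2 kcal/mol barrier in free energy (harmonic, 1 M) above the reactant at its lowest located minimum at ωB97M-V/def2-TZVP//B3LYP-D3(BJ)/def2-SVP in the gas phase and a 41.0 kcal/mol barrier in free energy (low modes after Grimme, 1 M) above the reactant at its lowest located minimum at ωB97M-V/def2-TZVP//B3LYP-D3(BJ)/def2-SVP in the gas phase.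

The path itself offers a second starting point for the count, and from there the step shows a 39.8 kcal/mol barrier in electronic energy above the minimum at the reactant end of the path at ωB97M-V/def2-TZVP//B3LYP-D3(BJ)/def2-SVP in the gas phase.

The path closes with a reaction energy in electronic energy between the minima at the two ends of the path at ωB97M-V/def2-TZVP//B3LYP-D3(BJ)/def2-SVP in the gas phase that comes to -4.0 kcal/mol. Beside it stands a reaction energy in electronic energy between the minima at the two ends of the path at B3LYP-D3(BJ)/def2-SVP in the gas phase that comes to -6.2 kcal/mol. The calculation also has a reaction energy in electronic energy between the separate, relaxed molecules of the two sides at ωB97M-V/def2-TZVP//B3LYP-D3(BJ)/def2-SVP in the gas phase that comes to -2.4 kcal/mol. The blind forecast of -10.0 kcal/mol for the reaction energy in electronic energy between the separate, relaxed molecules of the two sides at ωB97M-V/def2-TZVP//B3LYP-D3(BJ)/def2-SVP in the gas phase lies 7.6 kcal/mol under the calculated value.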